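Which bonds have to be made and broken in `CC(=O)[N-:2]/[N+:9](C)=[N:1]/C.CO[CH:8]=[CH2:4]>>CO[C@@H:8]1[N:1](C)[N:9](C)[N:2](C(C)=O)[CH2:4]1`? Two bonds form, N1-C8 and N2-C4, and they close a five-membered ring of C8, N1, N9, N2 and C4. N1-N9 drops to a single bond, C8-C4 drops to a single bond, and none of the drawn bonds breaks. The acetyl group stays on N2, the methoxy group stays on C8, and N1 and N9 each keep a methyl group.

The step drawn here, read from left to right, is a 1,3-dipolar cycloaddition of an azimine to an alkene.

Where does the saddle point come from? It and the minima on both sides were optimised at B3LYP-D3(BJ)/def2-SVP, in the gas phase, and every other level named here is a single point on those geometries. At the saddle point the reacting atoms form a ring of five atoms, and with the methoxy group as reference the shape is endo.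

How high is the pass, and how far down lies the product? The setting, unless another is named: electronic energy, B3LYP-D3(BJ)/def2-SVP, the gas phase, with a barrier measured from the separated molecules. The calculation finds a 9.1 kcal/mol barrier at B3LYP-D3(BJ)/def2-SVP in the gas phase, in electronic energy, above the separated molecules. For the whole step it has a reaction energy of -45.5 kcal/mol at B3LYP-D3(BJ)/def2-SVP in the gas phase, in electronic energy, between the separate, relaxed molecules of the two sides.

What becomes of these two numbers at other levels, and what does the dispersion term contribute? Take that term away and B3LYP/def2-SVP remains. On those geometries the step has a 17.6 kcal/mol barrier at B3LYP/def2-SVP//B3LYP-D3(BJ)/def2-SVP in the gas phase, in electronic energy, above the separated molecules. The whole step comes with a reaction energy of -37.7 kcal/mol at B3LYP/def2-SVP//B3LYP-D3(BJ)/def2-SVP in the gas phase, in electronic energy, between the separate, relaxed molecules of the two sides. In direct terms, at B3LYP-D3(BJ)/def2-SVP, in electronic energy, the D3(BJ) dispersion term lowers the barrier, counted from the separated molecules, by 8.5 kcal/mol.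

What does M06-2X/6-311+G(d,p) give? On the same geometries the step has a 14.0 kcal/mol barrier at M06-2X/6-311+G(d,p)//B3LYP-D3(BJ)/def2-SVP in the gas phase, in electronic energy, above the separated molecules. The whole step comes with a reaction energy of -48.2 kcal/mol at M06-2X/6-311+G(d,p)//B3LYP-D3(BJ)/def2-SVP in the gas phase, in electronic energy, between the separate, relaxed molecules of the two sides. Against the geometry's own level, from B3LYP-D3(BJ)/def2-SVP to M06-2X/6-311+G(d,p)//B3LYP-D3(BJ)/def2-SVP the barrier, counted from the separated molecules, rises by 4.9 kcal/mol; both barriers are in electronic energy in the gas phase.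

And ωB97X-D/6-311+G(d,p), on the same basis set? Here the step has a 15.4 kcal/mol barrier at ωB97X-D/6-311+G(d,p)//B3LYP-D3(BJ)/def2-SVP in the gas phase, in electronic energy, above the separated molecules. Its product side stands at a reaction energy of -47.4 kcal/mol at ωB97X-D/6-311+G(d,p)//B3LYP-D3(BJ)/def2-SVP in the gas phase, in electronic energy, between the separate, relaxed molecules of the two sides. Set beside the geometry's own level, from B3LYP-D3(BJ)/def2-SVP to ωB97X-D/6-311+G(d,p)//B3LYP-D3(BJ)/def2-SVP the barrier, counted from the separated molecules, rises by 6.3 kcal/mol; both barriers are in electronic energy in the gas phase.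

What do the two levels with the other triple-zeta basis set give, beginning with PBE0-D3(BJ)/def2-TZVP? On those geometries the step has a 13.6 kcal/mol barrier at PBE0-D3(BJ)/def2-TZVP//B3LYP-D3(BJ)/def2-SVP in the gas phase, in electronic energy, above the separated molecules. The whole step comes with a reaction energy of -45.2 kcal/mol at PBE0-D3(BJ)/def2-TZVP//B3LYP-D3(BJ)/def2-SVP in the gas phase, in electronic energy, between the separate, relaxed molecules of the two sides. Against the geometry's own level, from B3LYP-D3(BJ)/def2-SVP to PBE0-D3(BJ)/def2-TZVP//B3LYP-D3(BJ)/def2-SVP the barrier, counted from the separated molecules, rises by 4.5 kcal/mol; both barriers are in electronic energy in the gas phase.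

That leaves ωB97M-V/def2-TZVP. On the same geometries the step has a 16.7 kcal/mol barrier at ωB97M-V/def2-TZVP//B3LYP-D3(BJ)/def2-SVP in the gas phase, in electronic energy, above the separated molecules. The whole step comes with a reaction energy of -47.2 kcal/mol at ωB97M-V/def2-TZVP//B3LYP-D3(BJ)/def2-SVP in the gas phase, in electronic energy, between the separate, relaxed molecules of the two sides. Set beside the geometry's own level, from B3LYP-D3(BJ)/def2-SVP to ωB97M-V/def2-TZVP//B3LYP-D3(BJ)/def2-SVP the barrier, counted from the separated molecules, rises by 7.6 kcal/mol; both barriers are in electronic energy in the gas phase.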